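The question is which bonds change when the two molecules of this step combine, and which groups stand at the reacting atoms. In the azine `C[c:6]1[n:10][n:8][cH:7][n:5][n:2]1`, a six-membered ring of four nitrogens and two carbons, C6 carries a methyl group and C7 a hydrogen, and each of these carbons is bonded to two ring nitrogens. In the alkyne `CS[C:11]#[C:1]C`, C11 carries a methylthio group and C1 a methyl group. The product is `CS[C:11]1=[C:1](C)[C@H:7]2[N:8]=[N:10][C@:6]1(C)[N:2]=[N:5]2`. As drawn, from left to right, this step is a Diels-Alder reaction of an azine with an alkyne. Two bonds form, both between carbons: C6-C11 joins the methyl-bearing ring carbon to the sulfur-bearing alkyne carbon, and C7-C1 joins the hydrogen-bearing ring carbon to the methyl-bearing alkyne carbon. No bond breaks as drawn. C11-C1, a triple bond in the alkyne, is a double bond in the product. In the former ring, C6-N2, C6-N10, N5-C7 and N8-C7 each drop to a single bond, and N2-N5 and N10-N8 each rise to a double bond. C6 and C7 are now bridgeheads, joined by three bridges of two atoms each: C11-C1, N2-N5 and N10-N8. C6 holds its methyl group, C11, N2 and N10; C7 holds its hydrogen, C1, N5 and N8. One set of geometries, optimised at B3LYP-D3(BJ)/def2-SVP, serves both levels; reaction energies are differences between the separate, relaxed molecules of the two sides; the comparison is of electronic energies in the gas phase. For this step the calculation gives a reaction energy of -34.8 kcal/mol at M06-2X/def2-TZVP and of -38.7 kcal/mol at ωB97M-V/def2-TZVP; that is a shift of -3.9 kcal/mol. In this class, with 182 steps counted, shifts run from -4.0 kcal/mol to -2.2 kcal/mol in eight cases of ten, with a median of -3.1 kcal/mol; this step is among those counted and lies inside that span. As to a further step of the class, the class's rule gives that step's reaction energy at ωB97M-V/def2-TZVP as the one at M06-2X/def2-TZVP less 3.1 kcal/mol, usually to within 0.9 kcal/mol (how far that span reaches from its median); what the margin covers is the shift's spread among the counted steps, not the error of either level. Applied to this step, the rule turns -34.8 kcal/mol into -37.9 kcal/mol (less 3.1 kcal/mol); the value computed at ωB97M-V/def2-TZVP is -38.7 kcal/mol; the two values lie 0.8 kcal/mol apart, inside the margin; without the median shift the two values lie 3.9 kcal/mol apart.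

How often such an estimate holds was counted on some computed cases of the class; for further cases it may hold less often.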